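`[CoH:1]<-1(<-[CH2:4]=[CH:3]1Cn1/c(=C\c2cccc(OC)c2)c(=O)[nH]/c(c1=O)=C\CCC)(<-[C-]#[O+])(<-[C-]#[O+])<-[C-:5]#[O+]`

Beside Co1 sit the hydrogen H1 and the alkene C3-C4, held side-on, and you asked what these groups do to each other. Here is the step: `[CoH:1]<-1(<-[CH2:4]=[CH:3]1Cn1/c(=C\c2cccc(OC)c2)c(=O)[nH]/c(c1=O)=C\CCC)(<-[C-]#[O+])(<-[C-]#[O+])<-[C-:5]#[O+]>>[Co:1](<-[C-]#[O+])(<-[C-:5]#[O+])([CH2:4][CH2:3]Cn1/c(c([nH]/c(c1=O)=C\CCC)=O)=C\c1cc(OC)ccc1)<-[C-]#[O+]`. The ligands of Co1 at the start include three carbon monoxide ligands. The alkene is a terminal one: C4 is its bare methylene end, and C3 carries a methylene linked to a ring nitrogen of a six-membered piperazinedione ring. That ring also bears a methoxybenzylidene group and a butylidene group; the action stays at the metal end. In kind, the step is an insertion of an alkene into a cobalt-hydrogen bond that gives the linear alkyl. C3-H1 forms, and Co1-H1 and Co1-C3 pass into an agostic contact. OrbMol v2 (a neural network potential) gave structures and energies; OrbMol v2 was fitted to ωB97M-V/def2-TZVPD, and a small network taught at this level on like steps corrected geometries and energies alike.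

The drawing leaves several things open. How does the alkene sit against the hydrogen before anything moves? The alkene starts lined up with the bond from Co1 to H1. Where does the carbonyl carbon C5 stand relative to H1, and does that place change? On Co1, C5 starts opposite H1, and at the end it stands beside H1. Does the finished alkyl keep any hold on H1? At the end H1 and C3 are held by Co1 in an agostic contact that is not drawn. Which spin state carries the step? The complex was treated as a singlet throughout.

Now follow the atoms along the path, starting with the bond being made. C3-H1 is 1.66 Å at the saddle point and 1.16 Å in the product form. Then take the bond that H1 leaves. Co1-H1 measures 1.50 Å in the transition structure, against 1.48 Å in the reactant form and 1.76 Å in the product form. Next comes the contact between the metal and the inner alkene carbon. Co1-C3 is 2.22 Å in the reactant form, 2.14 Å at the transition state and 2.23 Å in the product form. The outer carbon becomes the anchor of the alkyl on cobalt. At the saddle point Co1-C4 is 2.09 Å, in the product form 1.97 Å, and C3-C4 is 1.36 Å in the reactant form, 1.40 Å at the saddle point and 1.50 Å in the product form. Two angles give the shape of the moving core. At the transition state the angle C4-Co1-H1 comes to 88°, and the angle Co1-H1-C3 measures 86° at the transition state. The carbonyl carbon C5 stays bonded to the metal throughout. Co1-C5 is 1.80 Å in the reactant form, 1.78 Å in the transition structure and 1.78 Å in the product form.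

Now the energies. Barriers count from the starting form, in gas-phase electronic energy. The step climbs over an activation barrier of 1.8 kcal/mol. One starting conformer lies behind the barrier. The end lies 6.3 kcal/mol below the start, and the end form faces a return barrier of 8.1 kcal/mol.

A few notes to carry away from this walk. One barrier of the step, forward or back, lies near the error of the method. Zero-point energy is left out of the electronic energies, and a hydrogen moves in this step. Forms with the ligands rearranged were not computed, and no other reactive group of the molecule was examined.

The calculation did not choose which carbon ends on cobalt; the drawing set it.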